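Consider the step as drawn, `CCO[C:8]1C[C@@H](O)[C@@H](O)[C@H](OC(=O)/C=C/c2ccc(O)cc2)C1.COC(=O)[CH:1]=[CH2:2]>>CCO[C@@:8]1([CH2:2][CH:1]C(=O)OC)C[C@@H](O)[C@@H](O)[C@H](OC(=O)/C=C/c2ccc(O)cc2)C1`. In the substrate, C8 is a ring carbon that carries an ethoxy group and no hydrogen. Its two ring neighbours are methylene groups, and C8 is drawn with three bonds and an unpaired electron. The ring has six members. Besides the ethoxy group it bears two hydroxyl groups on neighbouring carbons and, on the next carbon, an ester oxygen whose acyl chain holds a further carbon-carbon double bond and a hydroxyphenyl ring. These oxygens lie beyond the two methylene groups. In the methyl acrylate, C1 bears the ester group and one hydrogen, while C2 is a bare methylene end.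

As drawn, the step is an attack of a carbon radical on an alkene that carries an acceptor group.

C8-C2 forms and C2-C1 falls to a single bond. The product is drawn with the unpaired electron on C1, next to the ester group, and with C8 as a quaternary carbon. How long is the forming bond at the saddle point, and how far has the double bond stretched there? How high is the barrier, and where does the step finish?

The calculation places C8-C2 measuring 2.30 Å in the transition state, next to C2-C1 measuring 1.36 Å at the saddle point. Set beside these are C2-C1 measuring 1.32 Å in the path's first minimum and C2-C1 measuring 1.48 Å at the product end of the path, with C8-C2 measuring 1.56 Å in the path's last minimum.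

For the energies that come next, the measure is gas-phase electronic energy, from the complex of both partners. A neural network potential named OrbMol v2 supplied both geometries and energies. The step has a 3.6 kcal/mol barrier. It closes with a -19.2 kcal/mol reaction energy between the two end minima. A single conformer and arrangement of the partners was followed, and a lower one is not ruled out. The potential was trained to match ωB97M-V with def2-TZVPD.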